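Start with the groups on the reacting atoms, as you see them drawn in `[CH:8]#[N+:1][NH-:6].CCO[C:3]#[CH:5]>>CCO[c:3]1[cH:8][n:1][nH:6][cH:5]1`. The step drawn here, read from left to right, is a 1,3-dipolar cycloaddition of a nitrile imine to an alkyne. Take the left-hand molecule, `[CH:8]#[N+:1][NH-:6]`, a chain of three heavy atoms: C8, N1 and N6. What sits on each of them? C8 carries one hydrogen and is joined to N1 by a triple bond. N1 carries no hydrogen and has the formal positive charge. N6 carries one hydrogen and has the formal negative charge. Beyond those two hydrogens, this chain has no substituent at all. Now look at the partner, `CCO[C:3]#[CH:5]`. Here C3 and C5 share a triple bond. C3 carries an ethoxy group, attached through its oxygen, and C5 carries one hydrogen. You can already see that the two ends of this triple bond differ, and that raises a question: which end meets which end of the chain? The drawn product answers it. The ethoxy-bearing C3 is joined to C8, and C8-C3 forms. The hydrogen-bearing C5 is joined to N6, and N6-C5 forms. That makes two new bonds, each linking one molecule to the other. And what about the triple bonds? C8-N1 and C3-C5 are triple bonds on the left of the arrow, and on the right each of them is a bond of the ring. Nothing breaks outright: each of these atoms stays joined to its old neighbour. So what do you get? You get `CCO[c:3]1[cH:8][n:1][nH:6][cH:5]1`, a neutral molecule with a new five-membered ring. It has the ethoxy group on C3, one hydrogen each on C8, C5 and N6, and no hydrogen on N1. Both barriers count from the separated molecules, at B3LYP-D3(BJ)/def2-SVP in the gas phase, with geometries and harmonic frequencies of that level; in this class two molecules meet at the saddle point. The energy that vibrations keep at absolute zero, the zero-point energy, differs between starting point and saddle point: that difference is added. The barrier goes from 7.3 kcal/mol in electronic energy to 8.1 kcal/mol with zero-point energy: by +0.8 kcal/mol. In the 108 reactions counted for this class the median correction is +0.8 kcal/mol, four in five from +0.5 kcal/mol to +1.1 kcal/mol. What to try on a further reaction of the class: add 0.8 kcal/mol, allow a margin of 0.3 kcal/mol; at least four cases in five stayed inside that. For this reaction the sum is 8.1 kcal/mol, the computed barrier 8.1 kcal/mol: a gap of 0.0 kcal/mol, inside the margin.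

How often such an estimate holds was counted on some computed cases of the class; for further cases it may hold less often.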